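`COC[N:6]=[N+:3]=[N-:5].C[C:4](C=O)=[CH2:8]>>COC[N:6]1[N:3]=[N:5][CH2:8][C@:4]1(C)C=O`

`COC[N:6]=[N+:3]=[N-:5].CS(=O)(=O)[C:4](C)=[CH2:8]>>COC[N:6]1[N:3]=[N:5][CH2:8][C@:4]1(C)S(C)(=O)=O`

As drawn, from left to right, either reaction is a 1,3-dipolar cycloaddition of an azide to an alkene.

One thing changes between the two structures: C4 carries a formyl group in the formyl member and a methylsulfonyl group in the methylsulfonyl member. Everything else is shared. The azide is methoxymethyl azide in both: N6 holds the methoxymethyl chain, N3 is the middle nitrogen with the formal plus charge, and N5 is the terminal nitrogen with the formal minus charge. The alkene partner has its double bond at C4-C8, with C8 a methylene end and C4 also bearing a methyl group. Two bonds form in each reaction, N6-C4 and N5-C8, so N6 bonds to the substituted carbon and N5 to the methylene end. No bond breaks outright as drawn; C4-C8 drops to a single bond, and N6-N3 drops to a single bond. C4 gains a bond here, which puts the changed group directly on a reacting atom. Each product is a triazoline, a ring of five atoms running N6, N3, N5, C8, C4, with a double bond between N3 and N5. N6 keeps its methoxymethyl chain, and C4 is a ring carbon bearing the methyl and the changed group, drawn as one stereoisomer.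

The zero of both barriers is the separated molecules; the numbers compared are barriers at B3LYP-D3(BJ)/def2-SVP in the gas phase; both kinds of energy rest on the geometries computed at B3LYP-D3(BJ)/def2-SVP, and the harmonic frequencies are computed there too; gaps of 1.0 kcal/mol or less are left uncalled; zero-point-corrected means that the zero-point energy of the harmonic vibrations is added to the electronic energy.

The formyl member comes to a barrier of 12.2 kcal/mol in electronic energy, the methylsulfonyl member to one of 8.1 kcal/mol; the gap is 4.1 kcal/mol, and the lower barrier is the methylsulfonyl member's.

The formyl member's barrier stands at 13.2 kcal/mol and the methylsulfonyl member's at 9.2 kcal/mol in the zero-point-corrected energy; the methylsulfonyl member's is the lower by 4.0 kcal/mol.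

Going from electronic energy to the zero-point-corrected energy, the barrier of the formyl member moves by +1.0 kcal/mol, that of the methylsulfonyl member by +1.1 kcal/mol; with its sign, as the methylsulfonyl member's barrier less the formyl member's, the gap reads -4.1 kcal/mol and then -4.0 kcal/mol: a move of 0.1 kcal/mol.

Taking the counted pairs of the class together, 837 pairs of 758 reactions, by size, the median move is 1.2 kcal/mol for a barrier and 0.1 kcal/mol for a gap, and eight gaps of ten move by 0.2 kcal/mol or less; 487 of the pairs have a gap that is called in electronic energy: in the zero-point-corrected energy the order is kept in 466 of these, turned round in none and too close to call in 21; the class's count takes in this pair too.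

If a further pair of this class is in question, what the gap is in electronic energy serves as the estimate in the zero-point-corrected energy, and eight of ten stay within 0.2 kcal/mol of that; against a gap's 0.1 kcal/mol, a barrier's own median move is 1.2 kcal/mol: twice as much or more; how true the harmonic treatment is lies outside these numbers.

Here the gap moves by 0.1 kcal/mol, which is within the allowance of 0.2 kcal/mol; and the order stands: the lower barrier is the methylsulfonyl member's in electronic energy and in the zero-point-corrected energy.

How often such an estimate holds was counted on some computed cases of the class; for further cases it may hold less often.

The electronic barriers are better taken from ωB97M-V/def2-TZVP, which on the same geometries gives 19.1 kcal/mol for the formyl member and 16.7 kcal/mol for the methylsulfonyl member.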